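For the step `[c:1]1cc([C@H]2Oc3ccc(cc3C=C2)OC)c(OC)c(c1OC[CH:3]=[CH2:6])C(=O)CCO>>OCCC(=O)c1c(OC)c(c[c:1]2c1OC[CH:3][CH2:6]2)[C@H]1Oc2c(cc(OC)cc2)C=C1`, which bonds change, what are the distances at the saddle point, and how high does the barrier lie?

C6-C1 has to form, and no bond drawn in the reactant has to break. C6-C3, the double bond of the allyl group, turns into a single bond. C1 is the ring carbon that carries the radical, C6 is the terminal carbon of the allyl group, and C3 is the inner alkene carbon, which bears the unpaired electron in the product as drawn. What happens here is an attack of an aryl radical on an allyl group that makes a six-membered ring.

On one side of C1 stands a ring carbon bearing hydrogen. On the other side stands the ring carbon with the allyl oxygen, and that oxygen is joined through a methylene group to C3. The ring carbon beyond it carries the ketone side chain with its hydroxyl group.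

The alkene of the reactant has C6-C3 at 1.32 Å at the reactant end of the path. How far apart are C6 and C1 at the saddle, and what has become of C6-C3 there? The computation shows C6-C1 of length 2.32 Å in the transition state and a C6-C3 distance of 1.34 Å at the transition state. The closed ring has C6-C1 of length 1.51 Å at the product end of the path and a C6-C3 distance of 1.48 Å at the end of the path.

How high is the climb, and where does the step finish? For the energies, the measure is gas-phase electronic energy, from the minimum at the start of the path. Both energies and geometries stem from OrbMol v2, a neural network potential. The step comes out with a barrier of 7.3 kcal/mol. Its balance is a reaction energy of -39.1 kcal/mol, from one end of the path to the other. A single starting conformer underlies the barrier. The potential approximates ωB97M-V in def2-TZVPD.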